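In this case the forecaster could see the structures of the two partners, the bonds that change, the level, the medium and what was asked; it could see no number of the calculation. The reaction is drawn as `FC(CO[C@:8]([O-:10])(C1[C@H](CCCCCCC)N=C(N)N2C=1CCC2)[NH2+:6]CCC)(F)F.c1cc[c:11](=[O:9])[nH:7]c1>>C(CCCC[C@H]1C(=C2CCCN2C(=N1)N)[C@@:8]([OH:10])(OCC(F)(F)F)[NH:6]CCC)CC.[OH:9][c:11]1cccc[n:7]1`.

In kind, the step is a proton relay via 2-pyridone which converts a zwitterionic tetrahedral adduct into the neutral one.

The drawn structures show what has to change. In the substrate, C8 carries the trifluoroethoxy oxygen, the formally negative oxygen O10 and the formally positive nitrogen N6. That nitrogen bears the propyl chain and two hydrogens, one of them H6. In the pyridone, H7 sits on the ring nitrogen N7, and O9 is doubly bonded to C11. In the products, the former H7 is bonded to O10 and the former H6 to O9, N6 is uncharged, and N7 bears no hydrogen. Two bonds form, O10-H7 and H6-O9, and two break, N6-H6 and N7-H7.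

The forecaster reasoned that a charge-separated adduct should be very poorly stabilised in the gas phase. It reasoned that the alkoxide should be a far stronger base than the deprotonated pyridone nitrogen. The forecaster expected the trifluoroethoxy group to temper that basicity only somewhat. It judged that the step should be strongly favourable. The forecaster thought the energy cost would come mainly from adjusting the ring of contacts between the partners and from losing the pyridone form. The forecaster expected the gain from neutralisation to overwhelm that cost. The forecaster inferred its barrier from that balance.

For the geometry, the forecaster pictured the transfers as concerted but markedly asynchronous. H7 should run ahead of H6 because the alkoxide should pull hard on the acidic pyridone hydrogen. The forecaster argued for an early transition state. The transfer of H6 from N6 to O9 should then be only partly advanced. N6-H6 should be moderately stretched beyond its normal length. H6-O9 should be the longer of the two.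

Both geometries and energies were obtained with a neural network potential, OrbMol v2. The measure is gas-phase electronic energy, from the minimum on the reactant side; at the reactant end the molecules form one complex.

The height of the barrier comes up for inspection here. The calculation puts the step at a 3.6 kcal/mol barrier. The blind forecast of 3.0 kcal/mol for the barrier lies 0.6 kcal/mol under the calculated value. The start is one located arrangement of the partners, in one conformer, which need not be the lowest.

The Wiberg bond orders come from GFN2-xTB. The next matter is how far each bond has changed at the saddle point, taking the two hydrogens in turn.

Around H7, the optimised structures have N7-H7 of length 1.05 Å at the reactant end of the path and N7-H7 measuring 1.32 Å at the saddle point. The O10 side of that hydrogen shows an O10-H7 separation of 1.16 Å in the transition state and O10-H7 measuring 0.99 Å at the product end of the path. The same atoms carry an N7-H7 bond order of 0.39 in the transition state and an O10-H7 bond order of 0.48.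

Beyond the two hydrogens, the computed values at C8 give a C8-O10 bond order of 1.15 and a C8-N6 bond order of 0.79. The carbon-oxygen bond of the pyridone comes in with an O9-C11 bond order of 1.39.

H6 remains. Its two bonds show an N6-H6 bond order of 0.72 and an H6-O9 bond order of 0.16. The bond to the nitrogen appears in the calculation with N6-H6 at 1.04 Å at the path's start and N6-H6 measuring 1.09 Å at the transition state. The guess of 1.18 Å for N6-H6 is 0.09 Å longer than the calculated value.

The oxygen side of this hydrogen has H6-O9 measuring 1.00 Å at the product end of the path and H6-O9 measuring 1.54 Å at the transition state. The guess of 1.35 Å for H6-O9 is 0.19 Å shorter than the calculated value. The potential approximates ωB97M-V/def2-TZVPD. The energy of the saddle point was lowered by three tenths of a kcal/mol, to match DFT on similar steps. Zero-point energy is missing from the electronic energies, and a hydrogen moves in this step.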